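`CC(=O)[C:3]#[N+:1][O-:7].C/[CH:2]=[N:4]/C`

What sits on the reacting atoms as drawn? An acetyl group sits on C3 of one molecule, and a methyl group sits on each of C2 and N4 of the other, in `CC(=O)[C:3]#[N+:1][O-:7].C/[CH:2]=[N:4]/C>>CC(=O)[C:3]1=[N:1][O:7][C@H:2](C)[N:4]1C`. The step drawn here, read from left to right, is a 1,3-dipolar cycloaddition of a nitrile oxide to an imine.

What does each molecule bring to the step? The nitrile oxide `CC(=O)[C:3]#[N+:1][O-:7]` brings a chain of three reacting atoms, C3, N1 and O7. C3 is joined to N1 by a triple bond, N1 carries a positive formal charge, and O7 carries a negative one. The carbonyl carbon of the acetyl group is bonded directly to C3, and the carbonyl group itself stands outside the reacting chain. The imine `C/[CH:2]=[N:4]/C` brings the double bond between C2 and N4. Besides its methyl group, C2 bears one hydrogen. N4 bears its methyl group and no hydrogen.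

Which bonds change between these atoms? Two bonds form: C3-N4 joins the carbon end of the chain to the imine nitrogen, and O7-C2 joins the oxygen end to the imine carbon. N4-C2 drops to a single bond. C3-N1 is a triple bond in the nitrile oxide and a double bond in the product. N1-O7 is drawn as a single bond on both sides.

What is new in the product? `CC(=O)[C:3]1=[N:1][O:7][C@H:2](C)[N:4]1C` holds a new five-membered ring of C3, N1, O7, C2 and N4, and it carries no formal charges. C2 is now a stereocentre, bearing O7, N4, its methyl group and its hydrogen.

Electronic energies in the gas phase, barriers from the separated molecules; both levels on geometries from B3LYP-D3(BJ)/def2-SVP. This step's barrier is 11.8 kcal/mol at B3LYP/def2-SVP and 4.3 kcal/mol at B3LYP-D3(BJ)/def2-SVP: it moves by -7.5 kcal/mol. Eight of ten of the 57 steps of its class computed alike show a move between -9.2 kcal/mol and -5.7 kcal/mol, with a median of -7.9 kcal/mol: this step lies inside that span. What to allow for on a next step of this class computed alike: 2.2 kcal/mol around the barrier at B3LYP/def2-SVP with the class's median added, as in eight of ten or more of these steps. For this step too the sum came within the allowance: 3.9 kcal/mol, 0.4 kcal/mol from its barrier at B3LYP-D3(BJ)/def2-SVP; without the median added the miss is 7.5 kcal/mol; this step is itself among the 57 steps counted.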